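How high is the barrier of the step drawn below, and how far does that number differ from one level of theory to the next?

Read the groups off the drawing `CO[C:7]([N-:8][N+:1]#[C:6]C)=[C:2](C)[CH3:3]>>CO/[C:7](=[N:8]/[N:1]=[CH:6]/C)[C:2](C)=[CH2:3]`: on the left, C6 carries a methyl group and is triply bonded to N1, which bears the formal positive charge. N8 bears the formal negative charge and links N1 to C7. C7 carries a methoxy group and is double-bonded to C2, and C2 carries two methyl groups, one of which is C3 with its H3. On the right, the former H3 sits on C6, so the H3-C6 bond forms and the H3-C3 bond breaks. In the same step C3-C2 rises to a double bond, C7-N8 rises to a double bond, C2-C7 drops to a single bond, and N1-C6 stands as a double bond on the right.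

As drawn, from left to right, this step is a [1,6] shift of hydrogen from a methyl group, cis to the dipole on the far carbon of the vinyl group, to the nitrile carbon of an N-vinyl nitrile imine, giving an azine. This shift is one of two rival steps of this nitrile imine, and this calculation does not show it to beat the other, ring closure to a 4H-pyrazole; with an alkoxy group on its inner carbon the product has an azine's skeleton, but strictly it is a hydrazonate ester.

The saddle point and the minima on both sides were optimised at B3LYP-D3(BJ)/def2-SVP, and every other level here is a single point on those structures. What does the step cost at each level, and what does the reaction release?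

Throughout, energies are given in electronic energy at B3LYP-D3(BJ)/def2-SVP in the gas phase and a barrier is counted from the reactant at its lowest located minimum, unless something else is named. The level of the geometry itself gives a 20.6 kcal/mol barrier at B3LYP-D3(BJ)/def2-SVP in the gas phase, in electronic energy, above the reactant at its lowest located minimum. For the reaction as a whole there is a -27.9 kcal/mol reaction energy at B3LYP-D3(BJ)/def2-SVP in the gas phase, in electronic energy, between the reactant and the product, each at its lowest located minimum.

Three single points share one functional and differ in basis set, and two further ones share another functional. The first of the three carries a 23.5 kcal/mol barrier at M06-2X/6-31G(d)//B3LYP-D3(BJ)/def2-SVP in the gas phase, in electronic energy, above the reactant at its lowest located minimum. Its reaction comes out at a -31.9 kcal/mol reaction energy at M06-2X/6-31G(d)//B3LYP-D3(BJ)/def2-SVP in the gas phase, in electronic energy, between the reactant and the product, each at its lowest located minimum. With B3LYP-D3(BJ)/def2-SVP as the reference, M06-2X/6-31G(d)//B3LYP-D3(BJ)/def2-SVP gives a barrier, counted from the reactant at its lowest located minimum, that is 2.9 kcal/mol higher, in electronic energy in the gas phase.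

The second of the three carries a 24.2 kcal/mol barrier at M06-2X/6-311+G(d,p)//B3LYP-D3(BJ)/def2-SVP in the gas phase, in electronic energy, above the reactant at its lowest located minimum. Its reaction comes out at a -32.7 kcal/mol reaction energy at M06-2X/6-311+G(d,p)//B3LYP-D3(BJ)/def2-SVP in the gas phase, in electronic energy, between the reactant and the product, each at its lowest located minimum. With B3LYP-D3(BJ)/def2-SVP as the reference, M06-2X/6-311+G(d,p)//B3LYP-D3(BJ)/def2-SVP gives a barrier, counted from the reactant at its lowest located minimum, that is 3.6 kcal/mol higher, in electronic energy in the gas phase.

The third has a 25.3 kcal/mol barrier at M06-2X/def2-TZVP//B3LYP-D3(BJ)/def2-SVP in the gas phase, in electronic energy, above the reactant at its lowest located minimum. Beside it stands a -31.0 kcal/mol reaction energy at M06-2X/def2-TZVP//B3LYP-D3(BJ)/def2-SVP in the gas phase, in electronic energy, between the reactant and the product, each at its lowest located minimum. With B3LYP-D3(BJ)/def2-SVP as the reference, M06-2X/def2-TZVP//B3LYP-D3(BJ)/def2-SVP gives a barrier, counted from the reactant at its lowest located minimum, that is 4.7 kcal/mol higher, in electronic energy in the gas phase.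

What of the remaining pair? The first of them gives a 21.8 kcal/mol barrier at ωB97X-D/def2-SVP//B3LYP-D3(BJ)/def2-SVP in the gas phase, in electronic energy, above the reactant at its lowest located minimum. With it goes a -30.5 kcal/mol reaction energy at ωB97X-D/def2-SVP//B3LYP-D3(BJ)/def2-SVP in the gas phase, in electronic energy, between the reactant and the product, each at its lowest located minimum. With B3LYP-D3(BJ)/def2-SVP as the reference, ωB97X-D/def2-SVP//B3LYP-D3(BJ)/def2-SVP gives a barrier, counted from the reactant at its lowest located minimum, that is 1.2 kcal/mol higher, in electronic energy in the gas phase.

The last single point has a 23.0 kcal/mol barrier at ωB97X-D/def2-TZVP//B3LYP-D3(BJ)/def2-SVP in the gas phase, in electronic energy, above the reactant at its lowest located minimum. The reaction there stands at a -31.5 kcal/mol reaction energy at ωB97X-D/def2-TZVP//B3LYP-D3(BJ)/def2-SVP in the gas phase, in electronic energy, between the reactant and the product, each at its lowest located minimum. With B3LYP-D3(BJ)/def2-SVP as the reference, ωB97X-D/def2-TZVP//B3LYP-D3(BJ)/def2-SVP gives a barrier, counted from the reactant at its lowest located minimum, that is 2.4 kcal/mol higher, in electronic energy in the gas phase.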